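`Brc1ccc([C@H:9]2[CH:5]=[CH:1][CH2:3]2)cc1>>Brc1ccc(/[CH:9]=[CH:5]/[CH:1]=[CH2:3])cc1`

`c1ccc(C[C@H:9]2[CH:5]=[CH:1][CH2:3]2)cc1>>c1ccc(C/[CH:9]=[CH:5]/[CH:1]=[CH2:3])cc1`

Read from left to right, both reactions drawn here are of one class: each is an electrocyclic ring opening of a cyclobutene.

What stays the same in both is the four-membered ring and what happens to it. In the 4-bromophenyl member and the benzyl member alike, the ring is made of C9, C5, C1 and C3, with a double bond between C5 and C1. C3 is a plain methylene carbon, and C9 is a ring carbon with one hydrogen and one substituent. The bond that has to go is C9-C3, the single bond on the side of the ring opposite C5-C1. No new bond forms between separate atoms. The other changes are in bond type: C5-C1 drops to a single bond, C9-C5 rises to a double bond, and C1-C3 rises to a double bond. The one difference between the two members is the group on C9, an atom that loses a bond in this step. The 4-bromophenyl member has a benzene ring attached straight to C9, with bromine at the ring position opposite that attachment. The benzyl member has a methylene carbon on C9, and that carbon carries an unsubstituted phenyl ring. Each product is an open four-carbon chain running C9, C5, C1, C3: a diene with a trans double bond at C9-C5, a methylene end at C3, and the substituent still on C9.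

The geometries come from the gas phase for both media; gaps of 1.0 kcal/mol or less are left uncalled; all barriers here are electronic energies from one level, B3LYP-D3(BJ)/def2-SVP; both members' barriers are counted from the reactant at its lowest located minimum. The barriers in the gas phase are 27.3 kcal/mol for the 4-bromophenyl member and 33.4 kcal/mol for the benzyl member; between the two lies a gap of 6.1 kcal/mol, the 4-bromophenyl member being the lower. In a conductor-like polarizable continuum model of toluene the barrier is 27.3 kcal/mol for the 4-bromophenyl member and 33.2 kcal/mol for the benzyl member; the gap is 5.9 kcal/mol, and the lower barrier is the 4-bromophenyl member's. The change from the gas phase to the conductor-like model of toluene moves the 4-bromophenyl member's barrier by 0.0 kcal/mol and the benzyl member's by -0.2 kcal/mol; taken as the benzyl member's barrier less the 4-bromophenyl member's, the gap is +6.1 kcal/mol in the gas phase and +5.9 kcal/mol in the conductor-like model of toluene, a move of 0.2 kcal/mol. Among 177 counted pairs that 120 reactions of the class form, a barrier's move has a median size of 0.1 kcal/mol, a gap's move one of 0.1 kcal/mol, and eight of ten gaps move by no more than 0.2 kcal/mol; of the 110 pairs whose gap is called in the gas phase, the order in the conductor-like model of toluene is the same in 108, the reverse in none and too close to call in 2; the count takes in this pair too. If a further pair of this class is in question, the gap in the gas phase carries over to the conductor-like model of toluene as it is, within 0.2 kcal/mol in eight cases of ten; a barrier's own median move, 0.1 kcal/mol, does not exceed a gap's 0.1 kcal/mol; these numbers leave aside how near the continuum model comes to the truth. Worked on this pair: a move of 0.2 kcal/mol, within the allowance of 0.2 kcal/mol; the pair's order holds: the 4-bromophenyl member has the lower barrier in the gas phase and in the conductor-like model of toluene.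

How often such an estimate holds was counted on some computed cases of the class; for further cases it may hold less often.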